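`C[C:7](C)=[CH2:3].[H]/N=[CH:5]/C(C)=C\O`

Two methyl groups sit on C7 of the alkene `C[C:7](C)=[CH2:3]`, and its other alkene carbon, C3, is a methylene end with two hydrogens. In the partner `[H]/N=[CH:5]/C(C)=C\O`, C5 is an imine carbon: it bears H5, it is double-bonded to a nitrogen that carries one hydrogen, and its third neighbour is an alkene carbon with a methyl group. That alkene carbon is double-bonded to a carbon bearing a hydroxyl group and one hydrogen, and the partner is an enol as well as an imine. The alkene brings four non-hydrogen atoms and the partner six: four carbons, a nitrogen and an oxygen. The step as drawn is `C[C:7](C)=[CH2:3].[H]/N=[CH:5]/C(C)=C\O>>[H]/N=[C:5](\C(C)=C/O)[C:7](C)(C)[CH3:3]`. What changes in this step is this: a carbon-carbon bond forms, a carbon-hydrogen bond forms, a carbon-hydrogen bond breaks and a carbon-carbon double bond becomes a single bond; the class of this step holds steps that start from two molecules, taken from a public data set and computed anew, that share one pattern of such changes with it. For the class it counts which bonds change and which of them share an atom, nothing else in the molecules; no member has more than 10 non-hydrogen atoms. Between the two molecules, H5 passes from C5 to C3: C5-H5 breaks and C3-H5 forms. In the same step the new bond C7-C5 forms, and C7-C3 drops to a single bond. C7 carries no hydrogen, and it is the carbon that bonds to C5; the methylene end C3 is the carbon that takes H5. The reacting atoms C5, H5, C3 and C7, taken in that order, form a ring of four atoms at the saddle point. In the product `[H]/N=[C:5](\C(C)=C/O)[C:7](C)(C)[CH3:3]`, C3 is a methyl carbon with the former H5 as its third hydrogen, and C5 bears a new tert-butyl group, centred on C7, in the place of H5. Gas phase, electronic energies, barriers from the separated molecules; the geometries come from B3LYP-D3(BJ)/def2-SVP. Between B3LYP-D3(BJ)/def2-SVP and ωB97M-V/def2-TZVP this step's barrier moves by +2.8 kcal/mol: from 69.8 kcal/mol to 72.6 kcal/mol. Its class, 86 steps computed alike, has a median of +3.6 kcal/mol for that change, with eight of ten from +1.1 kcal/mol to +5.8 kcal/mol: this step lies inside that span. An estimate for a next step of the class computed alike: its barrier at B3LYP-D3(BJ)/def2-SVP and the class's median on top, 2.5 kcal/mol either way, for the barrier at ωB97M-V/def2-TZVP; eight of ten or more of the counted steps bear that out. Taken as it is, this step's barrier at B3LYP-D3(BJ)/def2-SVP misses the one at ωB97M-V/def2-TZVP by 2.8 kcal/mol; the sum with the median, 73.4 kcal/mol, is 0.8 kcal/mol off, within the allowance. The 86 steps counted include this step.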